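`Fc1cccc([C:9]#[N+:1][O-:3])c1.C[C:6]#[CH:2]>>C[c:6]1[c:9](-c2cccc(F)c2)[n:1][o:3][cH:2]1`

`Fc1cccc([C:9]#[N+:1][O-:3])c1.FC(F)(F)[C:6]#[CH:2]>>Fc1cccc(-[c:9]2[n:1][o:3][cH:2][c:6]2C(F)(F)F)c1`

The two reactions shown share their class: either one, taken from left to right as drawn, is a 1,3-dipolar cycloaddition of a nitrile oxide to an alkyne.

The methyl member and the trifluoromethyl member share one left-hand molecule, the nitrile oxide: a fluorine-bearing benzene ring stands on C9, C9 is triply bonded to N1, and N1 carries O3. N1 is drawn with a positive formal charge and O3 with a negative one. The partner on the left-hand side is in each case a terminal alkyne, with the triple bond C6-C2, a hydrogen on C2 and the varied group on C6. The right-hand side of each member is a single molecule, built around a ring of five atoms that runs C6, C9, N1, O3, C2 and back to C6. Two bonds stand there that the left-hand side lacks: C9-C6 forms between the nitrile oxide carbon and the alkyne carbon bearing the group, and O3-C2 forms between the oxygen and the alkyne carbon bearing hydrogen. No pair of bonded atoms is parted. C9-N1 and C6-C2, both drawn triple on the left, are ring bonds on the right, and the two formal charges are gone. The one change from member to member is the group on C6: a methyl group in the methyl member, a trifluoromethyl group in the trifluoromethyl member. On both sides it is bonded directly to C6, an atom whose bonds change. On the right-hand side, C6 is the ring carbon joined to C9, which bears the benzene ring.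

The four reaction energies are electronic energies, computed for the gas phase; lower means more negative or less positive, and a lower member is named only where the two differ by more than 1.0 kcal/mol; both reaction energies are defined alike: the difference between the separate, relaxed molecules of the two sides, with the left-hand side subtracted; structures are not part of the comparison: reactants and products are those optimised at B3LYP-D3(BJ)/def2-SVP for both levels. At B3LYP-D3(BJ)/def2-SVP the methyl member shows a reaction energy of -78.4 kcal/mol, the trifluoromethyl member one of -85.9 kcal/mol, so that the trifluoromethyl member lies 7.5 kcal/mol lower. At B3LYP-D3(BJ)/def2-TZVP the reaction energy of the methyl member is -72.3 kcal/mol and that of the trifluoromethyl member -78.6 kcal/mol: a difference of 6.3 kcal/mol, and the trifluoromethyl member lies lower. Run the trifluoromethyl member's reaction forwards and the methyl member's backwards, on paper: the energy of that exchange is the trifluoromethyl member's reaction energy less the methyl member's. The methyl member's reaction energy shifts by +6.1 kcal/mol between B3LYP-D3(BJ)/def2-SVP and B3LYP-D3(BJ)/def2-TZVP; the trifluoromethyl member's shifts by +7.3 kcal/mol; the difference reads -7.5 kcal/mol at B3LYP-D3(BJ)/def2-SVP and -6.3 kcal/mol at B3LYP-D3(BJ)/def2-TZVP and so changes by 1.2 kcal/mol. For this class the count runs over 245 pairs, which draw on 172 reactions: a pair's difference changes by a median of 0.4 kcal/mol, against 6.1 kcal/mol for a reaction energy alone, both as sizes; in eight pairs out of ten the change is 0.9 kcal/mol or less; ranking is possible at B3LYP-D3(BJ)/def2-SVP for 156 pairs: at B3LYP-D3(BJ)/def2-TZVP the ranking comes out the same in 144, opposite in none, too close to call in 12; this pair was itself counted for the class. Given a further pair from this class, take the difference as it stands at B3LYP-D3(BJ)/def2-SVP and use that value at B3LYP-D3(BJ)/def2-TZVP: eight pairs out of ten stay within 0.9 kcal/mol; of the 156 ranked pairs the ranking survives in 144; for a single reaction energy the median shift is 6.1 kcal/mol: at least twice a difference's 0.4 kcal/mol; agreement between the two settings is counted; the accuracy of either level is a separate matter. In this pair the difference changes by 1.2 kcal/mol, outside the rule's 0.9 kcal/mol; at B3LYP-D3(BJ)/def2-SVP as at B3LYP-D3(BJ)/def2-TZVP, the lower reaction energy belongs to the trifluoromethyl member.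

How often such an estimate holds was counted on some computed cases of the class; for further cases it may hold less often.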